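In the reaction `CC/[CH:9]=[N+:3](/C)[CH2-:2].CO[C:7](C)=[CH2:4]>>CC[C@H:9]1[N:3](C)[CH2:2][C@:7](C)(OC)[CH2:4]1`, C9 of the ylide carries an ethyl group and one hydrogen, N3 carries a methyl group and the formal positive charge, and C2 is a methylene end with the formal negative charge. The step drawn here, read from left to right, is a 1,3-dipolar cycloaddition of an azomethine ylide to an alkene. In the alkene, C7 carries a methoxy group and a methyl group, and C4 is an unsubstituted methylene end. Two bonds form: C9-C4 joins the ethyl-bearing end of the ylide to the methylene end of the alkene, and C2-C7 joins the methylene end of the ylide to the substituted alkene carbon. C9-N3 drops to a single bond, and C4-C7 drops to a single bond. The transition state is exo, and its reacting atoms form a ring of five atoms. Endo and exo go by the alkene's methyl group here, and not by its ether group. The product is a neutral pyrrolidine, whose new ring runs through C9, N3, C2, C7 and C4, with new stereocentres at C9 and C7. Barriers from the separated molecules, in electronic energy, in the gas phase, on geometries optimised at B3LYP-D3(BJ)/def2-SVP. This step's barrier is 5.4 kcal/mol at B3LYP-D3(BJ)/def2-SVP and 9.8 kcal/mol at B3LYP-D3(BJ)/def2-TZVP: it moves by +4.4 kcal/mol. In its class 170 steps are computed alike, median move +3.6 kcal/mol; eight of ten are found in the span from +2.7 kcal/mol to +4.7 kcal/mol: this step lies inside that span. Take the barrier at B3LYP-D3(BJ)/def2-SVP of a next step computed alike and add the median of its class; the barrier at B3LYP-D3(BJ)/def2-TZVP should lie within 1.1 kcal/mol of that: eight of ten or more of the counted steps lay inside. If nothing is added, this step's barrier at B3LYP-D3(BJ)/def2-SVP is 4.4 kcal/mol off the one at B3LYP-D3(BJ)/def2-TZVP; with the median added the sum reads 9.0 kcal/mol and misses by 0.8 kcal/mol: within the allowance. This step is one of the 170 steps counted.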